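How high is the barrier of this step, and how far does that number differ from one level of theory to another?

Start with the ring in which the bonds change: in `Cl[C:3]1=[CH:1][CH:9]=[CH:8]C1.c1coc(C[CH:2]=[O:7])n1>>Cl[C@:3]12C[C@H:8]([CH:9]=[CH:1]1)[O:7][C@@H:2]2Cc1ncco1`, the reacting atoms C3, C1, C9, C8, O7 and C2 form a ring of six atoms at the saddle point, and that saddle point is endo. As drawn, from left to right, this step is a hetero-Diels-Alder reaction of a diene with a heterodienophile.

Now read the partners off the drawing. The diene `Cl[C:3]1=[CH:1][CH:9]=[CH:8]C1` is a five-membered carbon ring with double bonds between C3 and C1 and between C9 and C8, and C3 carries the chlorine. In `[O:7]=[CH:2]Cc1ncco1`, C2 is double-bonded to O7, and a methylene group joins C2 to a five-membered ring that holds oxygen and nitrogen. Two bonds form, C3-C2 and C8-O7. C1-C9 rises to a double bond. C3-C1 drops to a single bond, C9-C8 drops to a single bond, and C2-O7 drops to a single bond. The chlorine stays on C3.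

How high is the saddle point above the two molecules, and where does the product end up? What do other levels give for the same structures?

The saddle point and the minima on both sides were optimised at B3LYP-D3(BJ)/def2-SVP, and every other level is a single point on those structures. Unless something else is named, barriers are counted from the separated molecules and given in electronic energy, in the gas phase, at B3LYP-D3(BJ)/def2-SVP. At the level of the optimisation, the calculation arrives at a barrier of 12.0 kcal/mol above the separated molecules, in electronic energy at B3LYP-D3(BJ)/def2-SVP in the gas phase. The step as a whole carries a reaction energy that comes to -12.9 kcal/mol between the separate, relaxed molecules of the two sides, in electronic energy at B3LYP-D3(BJ)/def2-SVP in the gas phase.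

Keep those structures and take another basis set: a single point brings a barrier of 11.6 kcal/mol above the separated molecules, in electronic energy at B3LYP-D3(BJ)/6-31G(d)//B3LYP-D3(BJ)/def2-SVP in the gas phase. For the whole step, it brings a reaction energy that comes to -13.5 kcal/mol between the separate, relaxed molecules of the two sides, in electronic energy at B3LYP-D3(BJ)/6-31G(d)//B3LYP-D3(BJ)/def2-SVP in the gas phase. Going from B3LYP-D3(BJ)/def2-SVP to B3LYP-D3(BJ)/6-31G(d)//B3LYP-D3(BJ)/def2-SVP, in electronic energy in the gas phase, moves the barrier, counted from the separated molecules, by 0.4 kcal/mol: the two values count as about the same.

What about a different functional with a different basis set? Again as a single point on the same structures, the saddle point now comes out with a barrier of 19.8 kcal/mol above the separated molecules, in electronic energy at ωB97X-D/def2-TZVP//B3LYP-D3(BJ)/def2-SVP in the gas phase. The same single point yields a reaction energy that comes to -10.7 kcal/mol between the separate, relaxed molecules of the two sides, in electronic energy at ωB97X-D/def2-TZVP//B3LYP-D3(BJ)/def2-SVP in the gas phase. Going from B3LYP-D3(BJ)/def2-SVP to ωB97X-D/def2-TZVP//B3LYP-D3(BJ)/def2-SVP, in electronic energy in the gas phase, raises the barrier, counted from the separated molecules, by 7.8 kcal/mol.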